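The case under review is drawn as `C[C:5]([CH:2]=[CH2:8])=[CH2:1].C1CC1[CH:4]=[O:7]>>C[C:5]1=[CH:2][CH2:8][O:7][C@H:4](C2CC2)[CH2:1]1`. As drawn, from left to right, this step is a hetero-Diels-Alder reaction of a diene with a heterodienophile. In the diene `[CH2:8]=[CH:2][C:5](=[CH2:1])C`, the four-carbon unit runs C1, C5, C2, C8: C1 and C8 are its two methylene ends, a methyl group stands on the inner carbon C5, and the other inner carbon, C2, bears one hydrogen. The heterodienophile `[O:7]=[CH:4]C1CC1` has its carbon-oxygen double bond between C4 and O7; C4 bears one hydrogen and a cyclopropyl group, and O7 bears no substituent. Two bonds form. C1-C4 forms between the methylene end next to the methyl-bearing carbon and the carbonyl carbon. C8-O7 forms between the other methylene end and the carbonyl oxygen. Within the diene unit, C1-C5 drops to a single bond, C2-C8 drops to a single bond, and C5-C2 rises to a double bond. In the partner, C4-O7 drops to a single bond. New in the product `C[C:5]1=[CH:2][CH2:8][O:7][C@H:4](C2CC2)[CH2:1]1` is a six-membered ring holding one oxygen, in which C5 bears the methyl group and C4, a stereocentre as drawn, bears the cyclopropyl group and one hydrogen. Measured from the separated molecules, the two barriers share one level, B3LYP-D3(BJ)/def2-SVP, which also gave geometries and harmonic frequencies; each gas counts as ideal, 1 atm, 298.15 K; in this class two molecules meet at the saddle point. Three terms lead from the electronic barrier to the free energy of activation: zero-point energy, thermal enthalpy, and minus the temperature times the entropy, each as a change. This step's barrier goes from 23.2 kcal/mol in electronic energy to 37.4 kcal/mol in free energy: by +14.2 kcal/mol. +13.5 kcal/mol is the entropy term by itself: where two molecules moved and turned freely, one unit does so at the saddle point, and the rest has become vibration. 630 of this class's steps give a median correction of +15.1 kcal/mol; their middle four fifths span +14.2 kcal/mol to +15.9 kcal/mol; the step told here lies at the lower end of that range. A margin of 0.9 kcal/mol around the electronic barrier plus 15.1 kcal/mol took in at least four in five of these steps: keep it for a further step. 23.2 kcal/mol plus 15.1 kcal/mol makes 38.3 kcal/mol; computed: 37.4 kcal/mol; the gap, 0.9 kcal/mol, lies inside the margin.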